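For the step `C[CH:5](C)[N:8](O)[N:3]=[O:7]>>C[CH:5](C)/[N+:3]([O-:7])=[N:8]\O`, how high is the barrier and what does the transition state look like?

The forecaster could see the two structures and the list of changing bonds; it could see no number from the calculation. The drawings show the following. In the reactant, C5, the branching carbon of the isopropyl group, stands on N8. N8 also carries a hydroxyl group and is joined by a single bond to N3, and N3 carries O7 through a double bond. In the product, C5 stands on N3, which bears a formal positive charge. O7 bears a formal negative charge, the hydroxyl group stays on N8, and a double bond joins the two nitrogens. C5-N3 forms, C5-N8 breaks, and N3-O7 drops to a single bond.

The forecaster pictured C5 passing through a bridged arrangement, partly bonded to both nitrogens at once. It reasoned that the shift should be costly since the secondary carbon would have little way to stabilize the partial positive character it would acquire in the bridge. It also expected poor orbital overlap in the small cyclic transition state. The forecaster thought the hydroxyl on N8 and the oxygen on N3 would help a little by making N8 a better donor and N3 a better acceptor. The forecaster concluded that the step should stay costly despite that help. It expected C5 to sit almost symmetrically between the two nitrogens and slightly closer to N8. Both partial bonds should be stretched only modestly because the nitrogen-nitrogen distance would be short. The forecaster judged the overall position to be central.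

Now the calculation. What follows is electronic energy at B3LYP-D3(BJ)/def2-SVP in the gas phase wherever nothing else is named, with each barrier counted from the minimum at the reactant end of the path. The path has a single stage. The climb is put at a 63.9 kcal/mol barrier in electronic energy above the minimum at the reactant end of the path at M06-2X/def2-TZVP//B3LYP-D3(BJ)/def2-SVP in the gas phase. A second estimate gives a 62.5 kcal/mol barrier in electronic energy above the minimum at the reactant end of the path at ωB97M-V/def2-TZVP//B3LYP-D3(BJ)/def2-SVP in the gas phase. Third comes a 59.2 kcal/mol barrier in electronic energy above the minimum at the reactant end of the path at B3LYP-D3(BJ)/def2-SVP in the gas phase. The blind forecast of 45.0 kcal/mol for the barrier in electronic energy above the minimum at the reactant end of the path at B3LYP-D3(BJ)/def2-SVP in the gas phase was 14.2 kcal/mol too low. The step as a whole carries a 4.0 kcal/mol reaction energy in electronic energy between the minima at the two ends of the path at B3LYP-D3(BJ)/def2-SVP in the gas phase.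

Next, the geometry. The two ends of the path have a C5-N8 distance of 1.47 Å at the reactant end of the path and a C5-N3 distance of 1.53 Å at the product end of the path. The saddle point between them has a C5-N3 distance of 2.17 Å at the transition state. The forecast of 2.05 Å for C5-N3 was 0.12 Å too short, which counts as a hit. On the side of the bond that breaks, the optimised structure shows a C5-N8 distance of 2.46 Å. The forecast of 1.95 Å for C5-N8 was 0.51 Å too short. C5-N3 at the transition state, 2.17 Å, is shorter than C5-N8, 2.46 Å. The forecast that C5 would sit slightly closer to N8 does not hold.

How far have the bonds come at this point? Bond orders are Wiberg bond orders in the IAO basis and charges are IAO charges. The structure has a bond order of 0.29 for C5-N3 at the transition state, a bond order of 0.22 for C5-N8 and a bond order of 1.48 for N3-O7. C5-N3 has covered 30% of the way to its product bond order, and C5-N8 has covered 80% of the way to its product bond order. At the transition state, C5-N8 is further along than C5-N3. The two forming and breaking bonds have made 55% of their change in bond order on average at the transition state, and the saddle point has a synchronicity of 0.55 at the transition state. The blind forecast that the transition state would be central holds: this is a central transition state.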